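The bonds to be made and broken are named by the atom labels of `C/[N:5]=[C:6](\C)[CH-:8][N+:9]#[C:1]c1cc(F)cc(F)c1>>C[n:5]1[c:6](C)[cH:8][n:9][c:1]1-c1cc(F)cc(F)c1`. The step drawn here, read from left to right, is a ring closure of a C-imidoyl nitrile ylide to an imidazole. The bond to be made is C1-N5, and the drawing holds no bond to be broken. The reactant is an open chain. N5 carries a methyl group and a double bond to C6. C6 carries a second methyl group and a single bond to C8. C8 carries one hydrogen and a formal negative charge, and it is bonded to N9, which carries a formal positive charge. N9 is joined to C1 by a triple bond, and C1 carries the aryl group, a phenyl ring with fluorine at both positions meta to C1. The product is an imidazole, a five-membered ring with two nitrogens. It carries no formal charge on any atom. In the product written with alternating bonds, C6-N5 drops to a single bond, C8-C6 rises to a double bond, and C1-N9 drops from a triple to a double bond. N5 is bonded to three carbons in the product, C1, C6 and its methyl carbon, and C1 stands between the two ring nitrogens. No structure was relaxed in a solvent model: each such model acts on the gas-phase geometries as they are; as its zero a barrier has the reactant at its lowest located minimum; the barriers told here are electronic energies, all at B3LYP-D3(BJ)/def2-SVP. For this step the calculation gives a barrier of 1.2 kcal/mol in the gas phase and of 1.5 kcal/mol in a conductor-like polarizable continuum model of toluene; the shift with the change of medium is +0.3 kcal/mol. In the class as counted, 64 steps, the shifts centre on a median of +0.5 kcal/mol, with eight of ten inside +0.2 kcal/mol to +0.8 kcal/mol; this step, itself counted, lies within that span. Should a further step of the class come up, to get the barrier in the conductor-like model of toluene, add 0.5 kcal/mol to the one in the gas phase, plus or minus 0.3 kcal/mol, the span's greatest distance from the median; the margin speaks of the shift alone and leaves open whether the continuum model is right; with 0.3 kcal/mol of margin on 0.5 kcal/mol, eight cases of ten share the sign of the shift, while its size runs from +0.2 kcal/mol to +0.8 kcal/mol. Taking this step as the case, 1.2 kcal/mol plus 0.5 kcal/mol is 1.7 kcal/mol, beside 1.5 kcal/mol computed in the conductor-like model of toluene, so that 0.2 kcal/mol lies between the two, inside the margin; with nothing added the gap would be 0.3 kcal/mol.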